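Question: what happens in the step `CS[C@]1(C)C[C@@H:7]2[CH:4]=[N:3][C@H:1]1[N:6]=[N:9]2>>CS[C@]1(C)C[CH:7]=[CH:4][N:3]=[CH:1]1.[N:9]#[N:6]`, and how high is its barrier?

C1 carries one hydrogen and stands next to a quaternary ring carbon that bears a methylthio group and a methyl group. That quaternary carbon is also joined to a methylene group, and the methylene group leads on to C7, which carries one hydrogen as well. C1 and C7 are the two bridgeheads of a bicyclic cage, and three bridges of two atoms each run between them. One bridge is the pair N6 and N9, joined by a double bond. A second is the pair N3 and C4, also joined by a double bond, with one hydrogen on C4. The third is the saturated carbon pair with the methylthio and methyl groups on it. Any two bridges, with C1 and C7, make a ring of six atoms.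

The two nitrogens N6 and N9 appear on the right of the arrow as a free molecule of dinitrogen, so C7-N9 breaks and N6-C1 breaks, and N9-N6 rises to a triple bond. The two bridgeheads each give up a bond to nitrogen, and the bridge of N3 and C4 rearranges its bonds to match: C1-N3 rises to a double bond, C7-C4 rises to a double bond, and N3-C4 drops to a single bond. What remains is one ring of six atoms: the quaternary carbon, the methylene group, C7, C4, N3 and C1. The methylthio and methyl groups stay on their carbon, and neither C1 nor C7 remains a stereocentre.

Each number in a solvent rests on single points at the gas-phase geometries, in electronic energy at B3LYP-D3(BJ)/def2-SVP, and is set against the gas phase; the barrier is counted from the minimum at the reactant end of the path; up to 0.5 kcal/mol counts as about the same. The computed step has a barrier of 6.1 kcal/mol in the gas phase. In acetonitrile the conductor-like model raises the barrier by 1.7 kcal/mol and SMD raises it by 2.2 kcal/mol. In toluene the conductor-like model raises the barrier by 0.9 kcal/mol and SMD raises it by 1.1 kcal/mol. In the conductor-like model the barrier comes out 0.8 kcal/mol higher in acetonitrile than in toluene. The charges are IAO charges. The labelled atoms are the ring atoms C1, N3, C4 and C7 and the departing nitrogens N6 and N9: C7-N9 and N6-C1 break at them, and C7-C4, N9-N6, C1-N3 and N3-C4 change their bond order. The labelled atoms bear about as much charge, whatever its sign, at the transition state as at the reactant end of the path. Take 100 steps computed alike whose labelled atoms bear about as much charge, signs aside, at the transition state: acetonitrile in the conductor-like model lowers the barrier in 51 of them, leaves it about the same in 33 and raises it in 16; this step is among the 16 with the higher barrier; in SMD acetonitrile raises this step's barrier.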